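The forecaster thought at once of the three-atom ether tether in the open chain. The step it looked at is this one: `CO/[CH:9]=[CH:5]/COC/[CH:6]=[CH:2]/[C:8](Cl)=[CH2:3]>>CO[C@@H:9]1[CH2:3][C:8](Cl)=[CH:2][C@H:6]2COC[C@H:5]21`.

As drawn, from left to right, this step is an intramolecular Diels-Alder reaction

What do the drawn structures settle before any reasoning starts? The diene runs from C3 through C8 and C2 to C6, and it carries the chlorine on C8. The other double bond joins C5 and C9, and the methoxy group sits on C9. The ether tether joins C5 to C6. Two bonds form, C3-C9 and C6-C5. C8-C2 rises to a double bond. C3-C8 drops to a single bond, C2-C6 drops to a single bond, and C9-C5 drops to a single bond. The product has a six-membered carbon ring fused to a five-membered ring that holds the ether oxygen.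

What should the substituents do to the two new bonds? The forecaster reasoned that the methoxy group on C9 would make C5 the electron-rich end of its double bond. It reasoned that the chlorine on C8 would withdraw modestly from the diene and make C6 the more accepting end. The forecaster concluded that C6-C5 would form ahead of C3-C9. The forecaster argued that the tether would help that same bond, since that bond closes the small ring and is held close from the start. C6-C5 was expected to be clearly the shorter of the two at the transition state, with C3-C9 lagging.

How high should the barrier be? The forecaster reasoned that a three-atom tether would pay little entropic cost. It judged the methoxy-bearing double bond and the halogenated diene to be a moderately matched pair. A price would still have to be paid, since the diene would need to reach an s-cis arrangement and the tether would need to fold.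

Where on the path should the transition state sit? The forecaster expected it about midway between reactant and product, with one new bond advanced and the other still long.

How close have the new bonds come at the saddle point? There the ring fusion is cis. As a yardstick, the calculation has a C3-C9 distance of 1.53 Å at the product end of the path. The optimised saddle point has a C3-C9 distance of 2.24 Å at the transition state. The forecast of 2.45 Å for C3-C9 turned out 0.21 Å too long.

The other new bond has a C6-C5 distance of 1.54 Å at the product end of the path as its yardstick. The same saddle point shows a C6-C5 distance of 2.20 Å at the transition state. The forecast of 2.15 Å for C6-C5 turned out 0.05 Å too short, which counts as a hit.

How far has the bonding moved along the chain? For this question, the charges are IAO charges and the bond orders are of Wiberg's kind, in the IAO basis. The new bonds stand at a bond order of 0.36 for C3-C9 at the transition state and a bond order of 0.37 for C6-C5. Within the diene, the saddle point has a bond order of 1.37 for C8-C2 and a bond order of 1.48 for C3-C8. Beside them stand a bond order of 1.45 for C2-C6 and a bond order of 1.41 for C9-C5. C3-C9 has made 37% of its change in bond order, and C6-C5 has made 38% of its change in bond order. The two forming bonds have made 37% of their change in bond order on average. The blind forecast that the transition state would be central does not hold: the transition state is early.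

Do the two new bonds part company anywhere on the way? C6-C5 and C3-C9 are about equally far along at the transition state, with a synchronicity of 0.98 at the transition state. The path has a single stage, and along the path C6-C5 and C3-C9 change together.

That leaves the energy of the step. Unless the sentence names something else, read every energy as electronic energy at B3LYP-D3(BJ)/def2-SVP in the gas phase and every barrier as measured from the reactant at its lowest located minimum. Over the step as a whole the calculation arrives at a reaction energy of -33.3 kcal/mol in electronic energy between the reactant and the product, each at its lowest located minimum at B3LYP-D3(BJ)/def2-SVP in the gas phase. The climb to the saddle point comes out as a 28.6 kcal/mol barrier in electronic energy above the reactant at its lowest located minimum at B3LYP-D3(BJ)/def2-SVP in the gas phase. The blind forecast of 23.0 kcal/mol for the barrier in electronic energy above the reactant at its lowest located minimum at B3LYP-D3(BJ)/def2-SVP in the gas phase turned out 5.6 kcal/mol too low.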